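The reactant `C/[CH:4]=[C:9](O)\[CH:5]=[CH:3]/N` is an open chain of four conjugated carbon atoms, C4, C9, C5 and C3. The terminal carbon C4 carries a methyl group, the inner carbon C9 a hydroxyl group, and the other terminal carbon C3 an amino group; C5 bears only hydrogen. The product `C[C@@H:4]1[C:9](O)=[CH:5][C@H:3]1N` holds the same four carbon atoms in a four-membered ring. As drawn, C3-C4 forms between the two chain ends. C9-C4 drops to a single bond, C9-C5 rises to a double bond, and C5-C3 drops to a single bond. The hydroxyl group ends on the ring's one double bond, while the methyl and amino groups end on the two neighbouring saturated ring carbons.

From the structures alone, the forecaster reasoned that the closure would be a pericyclic event in which bond formation and the shift of the double bonds should go hand in hand. The path was therefore expected to run in one stage through one transition state. The forecaster argued that the small ring and the surrendered conjugation should make the product costly, so that the barrier would have to exceed that cost by the price of twisting the two termini. The forecaster thought that the amino group would take something off the barrier, and it reasoned that the hydroxyl group should matter neither way. The forecaster held that an uphill step should place its transition state close to the product, so it expected a late one.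

The conventions come next: barriers are counted from the minimum at the reactant end of the path; unless something else is named they are given in electronic energy, in the gas phase, at B3LYP-D3(BJ)/def2-SVP. For the bonds, charges are IAO charges and bond orders are Wiberg bond orders in the IAO basis.

What to look at along the path is the distance between the two chain ends and the energy that goes with it. At the top of the profile, 44% into the stretch of the path in which the bonds change, the electronic energy at B3LYP-D3(BJ)/def2-SVP in the gas phase stands at 51.1 kcal/mol above the minimum at the reactant end of the path; C3-C4 is 2.32 Å long (bond order 0.44). The calculation gives a barrier of 51.1 kcal/mol in electronic energy above the minimum at the reactant end of the path at B3LYP-D3(BJ)/def2-SVP in the gas phase. A second level applied to the same geometries gives a barrier of 53.8 kcal/mol in electronic energy above the minimum at the reactant end of the path at ωB97M-V/def2-TZVP//B3LYP-D3(BJ)/def2-SVP in the gas phase. On the height, the blind forecast of 40.0 kcal/mol for the barrier in electronic energy above the minimum at the reactant end of the path at B3LYP-D3(BJ)/def2-SVP in the gas phase came out 11.1 kcal/mol too low.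

Where does this summit stand within the bond changes? According to the calculation, the transition state lies at 44% of the stretch of the path in which the bonds change. On the position, the blind forecast that the transition state would be late does not hold: judged by how far the bond changes have come, the transition state is central.

The remaining question concerns the ring carbons close to the product end, where the contact between C3 and C4 is again the thing to inspect. There, 95% into the stretch of the path in which the bonds change, the electronic energy at B3LYP-D3(BJ)/def2-SVP in the gas phase stands at 26.9 kcal/mol above the minimum at the reactant end of the path; C3-C4 is 1.78 Å long (bond order 0.85). On the shape of the path, the blind forecast that the path would run in one stage holds: the path has a single stage.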